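`C/[CH:6]=[N+:7](/C)[O-:5].FC[C:2]#[CH:4]>>C[C@H:6]1[N:7](C)[O:5][CH:4]=[C:2]1CF`

`C/[CH:6]=[N+:7](/C)[O-:5].FC(F)(F)C[C:2]#[CH:4]>>C[C@@H:6]1[N:7](C)[O:5][CH:4]=[C:2]1CC(F)(F)F`

Taken from left to right as drawn, each of the two reactions is a 1,3-dipolar cycloaddition of a nitrone to an alkyne.

One change between the two: the fluoro member has a fluorine atom on the methylene carbon attached to C2, and the trifluoromethyl member has a trifluoromethyl group in that spot. Left-hand side, both members: two separate molecules. One is the nitrone, with C6 double-bonded to N7, N7 carrying the positive charge and O5, bound to N7, the negative one; C6 and N7 each carry a methyl group. The other is a terminal alkyne, C2 triple-bonded to C4, with hydrogen on C4 and the methylene carbon on C2. Right-hand side, both members: one neutral molecule, with a ring of five atoms running C6, N7, O5, C4, C2 and back to C6. New on the right: C6-C2 and O5-C4, two bonds that the left-hand side lacks. C6-N7 drops to a single bond, and C2-C4 is now a double bond. Worth keeping: the changed group stays off the bond-changing atoms on both sides. It stands on the methylene carbon, and that carbon stands on C2, outside the ring on the right-hand side, so the group is separated from C2 by the methylene carbon and is neither on C2 nor next to it.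

A reaction energy is, for both members, the difference between the separate, relaxed molecules of the two sides, left-hand side subtracted from right-hand side; lower means further towards the negative; at 1.0 kcal/mol or less apart, two reaction energies are too close to call; structures are not part of the comparison: reactants and products are the gas-phase ones in both media; what is compared throughout is the electronic reaction energy at B3LYP-D3(BJ)/def2-SVP.

In the gas phase the fluoro member shows a reaction energy of -51.7 kcal/mol, the trifluoromethyl member one of -50.5 kcal/mol: a difference of 1.2 kcal/mol, and the fluoro member lies lower.

Taken in a conductor-like polarizable continuum model of acetonitrile, the reaction energy is -46.4 kcal/mol in the fluoro member's case and -45.1 kcal/mol in the trifluoromethyl member's; the fluoro member's reaction energy is the lower of the two, by 1.3 kcal/mol.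

Subtracting the fluoro member's reaction energy from the trifluoromethyl member's gives the energy of a formal exchange: the trifluoromethyl member's reaction forwards, the fluoro member's backwards.

The fluoro member's reaction energy shifts by +5.3 kcal/mol between the gas phase and the conductor-like model of acetonitrile; the trifluoromethyl member's shifts by +5.4 kcal/mol; the difference between the two changes by 0.1 kcal/mol, from +1.2 kcal/mol to +1.3 kcal/mol.

From 461 reactions of this class 482 pairs were formed and counted: by size, reaction energies shift by 5.3 kcal/mol in the median and differences change by 0.4 kcal/mol; eight in ten differences change by no more than 0.9 kcal/mol; for the 315 pairs that can be ranked in the gas phase, the ranking in the conductor-like model of acetonitrile is the same in 285, reversed in none and too close to call in 30; this pair is one of the pairs counted for the class.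

Given a further pair from this class, the difference in the gas phase serves as the estimate in the conductor-like model of acetonitrile, to within 0.9 kcal/mol eight times out of ten; the ranking is kept in 285 of 315 ranked pairs; one reaction energy alone shifts by 5.3 kcal/mol in the median, at least double the 0.4 kcal/mol of a difference; the counts compare one setting with the other and give no verdict on the continuum model.

This pair: a change of 0.1 kcal/mol in the difference, within the 0.9 kcal/mol that covers eight pairs in ten; and the fluoro member keeps the lower reaction energy from the gas phase to the conductor-like model of acetonitrile.

How often such an estimate holds was counted on some computed cases of the class; for further cases it may hold less often.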